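The ring in which the bonds change at the saddle point of `FC(F)(F)c1ccc([N:6]=[N+:4]=[N-:5])cc1.C/[CH:9]=[CH:7]\OC(F)(F)F>>C[C@@H:9]1[N:6](c2ccc(C(F)(F)F)cc2)[N:4]=[N:5][C@@H:7]1OC(F)(F)F` has five atoms: N6, N4, N5, C7 and C9. As drawn, from left to right, this step is a 1,3-dipolar cycloaddition of an azide to an alkene.

What has to be known before any energy can mean something? First, what the drawing demands. N6 carries the aryl ring with its trifluoromethyl group, C9 carries the methyl group, and C7 carries the trifluoromethoxy group. N6-C9 is a new bond, and N5-C7 is a new bond as well. In the drawing, N6-N4 drops to a single bond, and so does C9-C7.

Next, where do the structures come from? The saddle point and the minima on both sides were optimised at B3LYP-D3(BJ)/def2-SVP, and each of the other levels is a single point on those geometries. Two questions stay open. How high is the barrier at each level? And how far does each number stand from the one at the geometry's own level?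

A number needs its convention, so that comes now: unless something else is named, barriers are counted from the separated molecules and given in electronic energy, in the gas phase, at B3LYP-D3(BJ)/def2-SVP. Starting where the geometries were found, the calculation arrives at a 15.7 kcal/mol barrier at B3LYP-D3(BJ)/def2-SVP in the gas phase, in electronic energy, above the separated molecules. What does the single point with the other basis set give? It yields a 13.7 kcal/mol barrier at B3LYP-D3(BJ)/6-31G(d)//B3LYP-D3(BJ)/def2-SVP in the gas phase, in electronic energy, above the separated molecules. Two levels with other functionals and a shared basis set remain. The first of them has a 24.7 kcal/mol barrier at M06-2X/def2-TZVP//B3LYP-D3(BJ)/def2-SVP in the gas phase, in electronic energy, above the separated molecules. And the last level? Its single point comes to a 24.0 kcal/mol barrier at ωB97X-D/def2-TZVP//B3LYP-D3(BJ)/def2-SVP in the gas phase, in electronic energy, above the separated molecules.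

What separates the two sides of the step? Starting again from the geometry's own level, the calculation reaches a reaction energy of -26.6 kcal/mol at B3LYP-D3(BJ)/def2-SVP in the gas phase, in electronic energy, between the separate, relaxed molecules of the two sides. With the other basis set, the step has a reaction energy of -28.8 kcal/mol at B3LYP-D3(BJ)/6-31G(d)//B3LYP-D3(BJ)/def2-SVP in the gas phase, in electronic energy, between the separate, relaxed molecules of the two sides. The third level brings a reaction energy of -25.8 kcal/mol at M06-2X/def2-TZVP//B3LYP-D3(BJ)/def2-SVP in the gas phase, in electronic energy, between the separate, relaxed molecules of the two sides. The fourth brings a reaction energy of -26.8 kcal/mol at ωB97X-D/def2-TZVP//B3LYP-D3(BJ)/def2-SVP in the gas phase, in electronic energy, between the separate, relaxed molecules of the two sides.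

That leaves the second question, the distance of each barrier from the reference. Taking the levels in the same order, with B3LYP-D3(BJ)/def2-SVP as the reference, B3LYP-D3(BJ)/6-31G(d)//B3LYP-D3(BJ)/def2-SVP gives a barrier, counted from the separated molecules, that is 2.0 kcal/mol lower, in electronic energy in the gas phase. For the third level, with B3LYP-D3(BJ)/def2-SVP as the reference, M06-2X/def2-TZVP//B3LYP-D3(BJ)/def2-SVP gives a barrier, counted from the separated molecules, that is 9.0 kcal/mol higher, in electronic energy in the gas phase. For the fourth, with B3LYP-D3(BJ)/def2-SVP as the reference, ωB97X-D/def2-TZVP//B3LYP-D3(BJ)/def2-SVP gives a barrier, counted from the separated molecules, that is 8.3 kcal/mol higher, in electronic energy in the gas phase.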